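`c1cc([C:1]([CH:10]=[C:7]=[O:5])=[O:2])ccn1.CO[C:9]#[CH:6]>>CO[c:9]1[o:2][c:1](-c2ccncc2)[cH:10][c:7](=[O:5])[cH:6]1`

`c1cc([C:1]([CH:10]=[C:7]=[O:5])=[O:2])ccn1.C[C:9]#[CH:6]>>C[c:9]1[o:2][c:1](-c2ccncc2)[cH:10][c:7](=[O:5])[cH:6]1`

The two reactions drawn here belong to one class: read from left to right, each is a [4+2] cycloaddition of an alpha-oxoketene with an alkyne to a 4H-pyran-4-one.

Common to both reactions: the alpha-oxoketene, a ketone carbonyl joined through C10 to a ketene. C1 carries a pyridine ring, attached at the ring carbon opposite the nitrogen, and is double-bonded to O2. C1 is also bound to C10, which carries a hydrogen and is double-bonded to C7, and C7 is double-bonded to O5. The partner in each case is a terminal alkyne, with C9 triple-bonded to C6 and a hydrogen on C6.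

Two bonds form, O2-C9 and C7-C6, and none breaks, so a six-membered ring closes through O2, C1, C10, C7, C6 and C9. Inside that ring O2-C1 drops to a single bond, C1-C10 rises to a double bond, C10-C7 drops to a single bond and C9-C6 drops to a double bond.

The one change between the two reactions is the group on C9: the methoxy member has a methoxy group there, bound through its oxygen, and the methyl member has a methyl group. That group sits directly on a reacting atom, the alkyne carbon C9.

The product of the methoxy member is the ring with the methoxy group on C9, between O2 and C6, the pyridine ring on C1 and a carbonyl at C7. The product of the methyl member is the same ring with the methyl group on C9.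

The zero of both barriers is the separated molecules; the kind of energy and the level stay the same throughout: electronic energy, at B3LYP-D3(BJ)/def2-SVP; one set of geometries, from the gas phase, serves both media; gaps of 1.0 kcal/mol or less are left uncalled.

The barriers in the gas phase are 2.1 kcal/mol for the methoxy member and 11.6 kcal/mol for the methyl member; the methoxy member's is the lower by 9.5 kcal/mol.

In a conductor-like polarizable continuum model of acetonitrile one finds a barrier of 5.2 kcal/mol for the methoxy member and of 13.9 kcal/mol for the methyl member; the methoxy member's is the lower by 8.7 kcal/mol.

Set against the gas phase, the conductor-like model of acetonitrile moves the methoxy member's barrier by +3.1 kcal/mol and the methyl member's by +2.3 kcal/mol; the gap between the two, counted as the methyl member's barrier less the methoxy member's, changes from +9.5 kcal/mol to +8.7 kcal/mol, by 0.8 kcal/mol.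

For the 301 pairs counted in this class, which 218 reactions make up, by size, the median move is 2.6 kcal/mol for a barrier and 0.4 kcal/mol for a gap, and eight gaps of ten move by 0.7 kcal/mol or less; where the gap is called in the gas phase, in 196 pairs, the order holds in the conductor-like model of acetonitrile in 170, turns in 2 and is too close to call in 24; the count takes in this pair too.

Turning to a further pair of the class, take the gap in the gas phase as the estimate of the gap in the conductor-like model of acetonitrile, usually to within 0.7 kcal/mol; a single barrier is another matter: its median move, 2.6 kcal/mol, is at least twice the gap's, 0.4 kcal/mol; the 0.7 kcal/mol comes from the spread of the gaps' moves and says nothing of the error of the continuum model.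

This pair's gap moves by 0.8 kcal/mol, beyond the allowance of 0.7 kcal/mol; the methoxy member has the lower barrier in the gas phase and in the conductor-like model of acetonitrile alike: the order holds.

How often such an estimate holds was counted on some computed cases of the class; for further cases it may hold less often.

Outside that comparison, on the same geometries, the more reliable ωB97M-V/def2-TZVP gives gas-phase barriers of 9.0 kcal/mol for the methoxy member and 19.2 kcal/mol for the methyl member.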